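`C[C@@H:9]1[C:3](c2ccc(Cl)cc2)=[CH:8][CH2:2][S:4]1(=O)=O`

Let me look at what is drawn. The ring contains S4, C9, C3, C8 and C2, five atoms in all. S4 carries two oxygens and is bonded to C9 and to C2. C9 bears a methyl group and one hydrogen, and it is a stereocentre. C3, next to C9, bears a phenyl ring with chlorine para to the attachment. C8 has one hydrogen and is double-bonded to C3. C2 is a methylene that links C8 to S4.

Now the step itself: `C[C@@H:9]1[C:3](c2ccc(Cl)cc2)=[CH:8][CH2:2][S:4]1(=O)=O>>C/[CH:9]=[C:3](/c1ccc(Cl)cc1)[CH:8]=[CH2:2].O=[S:4]=O`. I read the two sides against each other. On the right, S4 stands alone with its two oxygens, and the four carbons form an open chain. C9-S4 breaks. C2-S4 breaks. C9-C3 rises to a double bond. C8-C2 rises to a double bond. C3-C8 drops to a single bond. The methyl group stays on C9, and the aryl ring stays on C3. As drawn, from left to right, this step is a cheletropic loss of sulfur dioxide from a 3-sulfolene to a diene.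

The saddle point of this step and the minima on both sides were optimised at B3LYP-D3(BJ)/def2-SVP. That is the geometry's own level. M06-2X/6-311+G(d,p) and M06-2X/6-31G(d) are single points on those structures.

So I have three questions. What does each change of level do to the barrier? How high is the barrier at each level? What does the reaction energy come to at each level? I take them in that order. Energies are given in electronic energy at B3LYP-D3(BJ)/def2-SVP in the gas phase, unless something else is named, and a barrier is counted from the reactant at its lowest located minimum.

I go one basis set after the other, starting with M06-2X/6-311+G(d,p). In electronic energy in the gas phase, the change from B3LYP-D3(BJ)/def2-SVP to M06-2X/6-311+G(d,p)//B3LYP-D3(BJ)/def2-SVP raises the barrier, counted from the reactant at its lowest located minimum, by 8.6 kcal/mol. Next I take M06-2X/6-31G(d). In electronic energy in the gas phase, the change from B3LYP-D3(BJ)/def2-SVP to M06-2X/6-31G(d)//B3LYP-D3(BJ)/def2-SVP raises the barrier, counted from the reactant at its lowest located minimum, by 10.5 kcal/mol.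

With the shifts settled, I turn to the barriers themselves, in the same order of levels. For this saddle point, keeping the structures of the saddle point and of the minima on both sides as B3LYP-D3(BJ)/def2-SVP gave them, the barrier in electronic energy above the reactant at its lowest located minimum in the gas phase is 23.7 kcal/mol at B3LYP-D3(BJ)/def2-SVP, 32.3 kcal/mol at M06-2X/6-311+G(d,p) and 34.3 kcal/mol at M06-2X/6-31G(d).

Now the two sides as separate molecules: `C[C@@H]1C(c2ccc(Cl)cc2)=CCS1(=O)=O` on the left, the diene `C=C/C(=C\C)c1ccc(Cl)cc1` and `O=S=O` on the right. The step comes to an 11.7 kcal/mol reaction energy in electronic energy between the separate, relaxed molecules of the two sides at B3LYP-D3(BJ)/def2-SVP in the gas phase. In the same order of levels, next comes a 16.3 kcal/mol reaction energy in electronic energy between the separate, relaxed molecules of the two sides at M06-2X/6-311+G(d,p)//B3LYP-D3(BJ)/def2-SVP in the gas phase. Then I have an 18.6 kcal/mol reaction energy in electronic energy between the separate, relaxed molecules of the two sides at M06-2X/6-31G(d)//B3LYP-D3(BJ)/def2-SVP in the gas phase.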